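`CS[C:2](=[S:5])[O:6][C@H:3](C=O)[CH2:4]C(F)(F)F`

Trust the drawing and nothing else yet. C3 bears an aldehyde group and the oxygen O6; its neighbour C4 bears a trifluoromethyl group and the hydrogen H4. O6 leads on to C2, which carries a methylthio group and the thiocarbonyl sulfur S5. The step as drawn is `CS[C:2](=[S:5])[O:6][C@H:3](C=O)[CH2:4]C(F)(F)F>>CS[C:2]([SH:5])=[O:6].O=C/[CH:3]=[CH:4]\C(F)(F)F`.

The step drawn here, read from left to right, is a Chugaev elimination.

Comparing the two sides of the arrow, H4-S5 forms, while H4-C4 and C3-O6 break. C4-C3 rises to a double bond, O6-C2 rises to a double bond, and C2-S5 drops to a single bond. The reacting atoms form a ring of six atoms at the transition state.

What might one claim from the structures alone? The forecaster reasoned that the trifluoromethyl group would make H4 more acidic and would ease its transfer to S5. It expected the aldehyde group to conjugate with the forming double bond and to stabilise the alkene. The forecaster concluded that both effects should lower the barrier compared with a simple alkyl analogue. It expected H4-C4 to change before H4-S5, with C3-O6 going last. The forecaster judged that the transition state would be central. The path should cross a single saddle with no intermediate.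

Claims need terms before they can be tested. Unless the sentence names something else, read every energy as electronic energy at B3LYP-D3(BJ)/def2-SVP in the gas phase and every barrier as measured from the minimum at the reactant end of the path. The bond orders are of Wiberg's kind, in the IAO basis and the charges are IAO charges.

How many stages are there? The blind forecast that the path would run in one stage holds: the path has a single stage.

Where does H4 stand between C4 and S5, and where does O6 stand relative to C3? Once 25% of the stretch of the path in which the bonds change lies behind, the electronic energy at B3LYP-D3(BJ)/def2-SVP in the gas phase has come to 30.5 kcal/mol above the minimum at the reactant end of the path; H4-S5 measures 2.05 Å (bond order 0.11), H4-C4 measures 1.11 Å (0.80), C3-O6 measures 1.70 Å (0.73).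

Where does the transition state lie? 57% of the stretch of the path in which the bonds change lies before the transition state. And how far have H4-S5, H4-C4 and C3-O6 changed by then? The blind forecast that the transition state would be central holds: the three forming and breaking bonds have made 47% of their change in bond order at the transition state, on average: by that measure (under 40% early, over 60% late) it is central; where it lies on the way, in per cent of the stretch, is another measure.

How high is that top? The calculation offers a 47.0 kcal/mol barrier at ωB97M-V/def2-TZVP//B3LYP-D3(BJ)/def2-SVP in the gas phase, in electronic energy, above the minimum at the reactant end of the path. Beside it stands a 40.6 kcal/mol barrier at B3LYP-D3(BJ)/def2-SVP in the gas phase, in electronic energy, above the minimum at the reactant end of the path. The blind forecast of 32.0 kcal/mol for the barrier in electronic energy above the minimum at the reactant end of the path at B3LYP-D3(BJ)/def2-SVP in the gas phase turned out 8.6 kcal/mol too low.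

Which stands further along at the transition state, C3-O6 or H4-C4? C3-O6 is further along than H4-C4 at the transition state.

Do H4-C4 and H4-S5 change together or one after the other? The blind forecast that H4-C4 would change before H4-S5 along the path stays open: the calculation does not settle it.

Where does each bond stand on the stretch, taken one at a time? H4-S5 is half changed at 62% of the stretch of the path in which the bonds change; H4-C4 is half changed at 61% of that stretch; C3-O6 is half changed at 49% of that stretch. The blind forecast that C3-O6 would go last does not hold: it is the first of these bonds to be half changed.

What is left of H4-C4 and C3-O6 further on, and what has become of H4-S5? Once 98% of the stretch of the path in which the bonds change lies behind, the electronic energy at B3LYP-D3(BJ)/def2-SVP in the gas phase has come to 23.7 kcal/mol above the minimum at the reactant end of the path; H4-S5 measures 1.35 Å (bond order 0.92), H4-C4 measures 1.99 Å (0.05), C3-O6 measures 2.30 Å (0.05).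

At 98% of that stretch the path is not yet at its end: the energy there lies 14.6 kcal/mol above the minimum at the product end of the path. The calculation gives a 9.1 kcal/mol reaction energy at B3LYP-D3(BJ)/def2-SVP in the gas phase, in electronic energy, between the minima at the two ends of the path.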